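`C/[N+:4]([CH2-:5])=[CH:8]\C#N.Br[C:7]#[CH:3]>>C[N:4]1[CH2:5][CH:3]=[C:7](Br)[C@@H:8]1C#N`

`C/[N+:4]([CH2-:5])=[CH:8]\C#N.FC(F)(F)[C:7]#[CH:3]>>C[N:4]1[CH2:5][CH:3]=[C:7](C(F)(F)F)[C@@H:8]1C#N`

Taken from left to right as drawn, the one reaction is a 1,3-dipolar cycloaddition of an azomethine ylide to an alkyne and so is the other.

Both members share the azomethine ylide `C/[N+:4]([CH2-:5])=[CH:8]\C#N` on the left-hand side, in which the methylene end C5 carries the formal negative charge, N4 the formal positive charge, and C8 the cyano group. Its partner on the left-hand side is a terminal alkyne: `Br[C:7]#[CH:3]` in the bromo member, `FC(F)(F)[C:7]#[CH:3]` in the trifluoromethyl member. The right-hand side of each reaction is one molecule with a five-membered ring and no formal charges: `C[N:4]1[CH2:5][CH:3]=[C:7](Br)[C@@H:8]1C#N` in the bromo member, `C[N:4]1[CH2:5][CH:3]=[C:7](C(F)(F)F)[C@@H:8]1C#N` in the trifluoromethyl member. In both reactions, C8-C7 forms and C5-C3 forms, and the ring runs through N4, C5, C3, C7 and C8. C7-C3 drops from a triple to a double bond, and the double bond at N4 on the left-hand side is drawn single in the ring. No bond is lost outright. The one group changed from member to member is the substituent on C7: bromine in the bromo member, the trifluoromethyl group in the trifluoromethyl member. On the left-hand side it sits on the alkyne carbon C7, on the right-hand side on the ring carbon C7, and so on both sides it stands directly on an atom whose bonds change.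

The same structures, optimised at B3LYP-D3(BJ)/def2-SVP, are used for both kinds of energy, and the harmonic frequencies come from that level; a difference of 1.0 kcal/mol or less is too close to call; above that, the lower reaction energy is the more negative or less positive one; neither the level nor the medium changes: each number is a reaction energy at B3LYP-D3(BJ)/def2-SVP in the gas phase; for both members the reaction energy is taken between the separate, relaxed molecules of the two sides, right-hand side less left-hand side; each free energy is that of ideal gases at 1 atm and 298.15 K; both reactions join two molecules into one; the entropy lost with the free motion of two molecules enters only the free energy, with a plus sign.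

The bromo member's reaction energy in electronic energy amounts to -78.5 kcal/mol, the trifluoromethyl member's to -79.6 kcal/mol: the trifluoromethyl member is lower in reaction energy by 1.1 kcal/mol.

In free energy, -62.2 kcal/mol is computed as the reaction energy of the bromo member, -62.2 kcal/mol as that of the trifluoromethyl member: to the tenth the two values agree, too close to call.

The difference, the trifluoromethyl member's reaction energy less the bromo member's, is itself a reaction energy: that of a formal exchange, the trifluoromethyl member's reaction run forwards and the bromo member's run backwards.

The step from electronic energy to free energy changes the reaction energy of the bromo member by +16.3 kcal/mol and that of the trifluoromethyl member by +17.4 kcal/mol; the difference was -1.1 kcal/mol and becomes 0.0 kcal/mol: a change of 1.1 kcal/mol.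

Within the class (545 counted pairs from 374 reactions), one reaction energy shifts by 17.7 kcal/mol and a pair's difference by 0.7 kcal/mol (median sizes); in eight pairs out of ten the difference changes by 1.6 kcal/mol at most; for the 468 pairs that can be ranked in electronic energy, the ranking in free energy is the same in 429, reversed in none and too close to call in 39; that count includes this pair.

For one more pair from the class, the difference in electronic energy serves as the estimate in free energy, to within 1.6 kcal/mol eight times out of ten; the lower member stays the lower in 429 of 468 pairs that can be ranked; the 0.7 kcal/mol of a difference compares with 17.7 kcal/mol for a reaction energy on its own: at least double; the accuracy of the harmonic treatment is not what these counts test.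

The rule, applied to this pair, misses by 1.1 kcal/mol, within the 1.6 kcal/mol allowed; the ranking that can be given in electronic energy, with the trifluoromethyl member lower, is too close to call in free energy.

How often such an estimate holds was counted on some computed cases of the class; for further cases it may hold less often.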